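The structure to examine is `CO[c:4]1ccc(Cl)c[c:7]1[NH:2][C:1](=[O:3])[C@@H:5]1[C@@H](c2ccc(S(N)(=O)=O)cc2)C12CCCC2`. Begin at the methoxy group on C4 of the chlorinated benzene ring, where the chlorine sits on the ring carbon opposite C4. Beside C4 lies ring carbon C7, and C7 is bonded to N2. N2 carries H2 and is bonded to the carbonyl carbon C1, which holds O3. On its far side C1 is bonded to C5, a member of a cyclopropane. The next cyclopropane carbon bears a benzene ring with a sulfonamide group at its far end, and the last is the spiro centre of a cyclopentane. The step is a turn about the bond from carbon to nitrogen in an N-aryl amide. The moving bond is therefore C1-N2, with O3 and C5 on its carbon end and H2 and C7 on its nitrogen end. The neural network potential OrbMol v2 gave energies and coordinates. The drawing leaves several questions open. Which group lies on the side of O3 at each end of the motion? How far does C1-N2 stretch at the top, and does N2 fold there? Does C1-C5 respond? Does the chlorinated ring stay still? What does the passage cost, and do the end forms differ in energy?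

The side of O3 is held by H2 in the form it leaves and by C7 in the form it reaches. The dihedral angle O3-C1-N2-H2 is about -5° in the form it leaves, 57° at the saddle and about -170° in the form it reaches. The torsion O3-C1-N2-C7 passes from about -165° through -67° in the transition state to about -15°. At the transition state H2 and C7 straddle the carbonyl plane and lean toward O3. At the saddle point C1-N2 stands at 1.46 Å; it is 1.38 Å in the form it leaves and 1.37 Å in the form it reaches. In the form it leaves the angle sum at N2 is 357°, at the saddle point about 335°, in the form it reaches 356°. In the form it leaves C1-C5 is 1.49 Å, at the saddle point 1.48 Å, in the form it reaches 1.49 Å. A turn about C7-N2 comes with the motion. In the form it leaves the departure from flat about C7-N2 is about 60°, at the transition state about 45°, in the form it reaches about 65°. OrbMol v2 stands in for ωB97M-V with def2-TZVPD. The energies complete the account. Barriers start from the starting form, as gas-phase electronic energy. The motion crosses a saddle point 14.5 kcal/mol above the start. The barrier rests on a single initial conformer. The profile also holds a return barrier of 10.9 kcal/mol. Counted from the start, the final form is 3.6 kcal/mol higher. Just one of the two ways over the top was calculated.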